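Ethyl member: `CC[C:8](=[CH2:6])[CH:1]=[O:9].C1C[CH:4]=[CH:7]1>>CC[C:8]1=[CH:1][O:9][C@@H:4]2CC[C@@H:7]2[CH2:6]1`

Chloro member: `Cl[C:8](=[CH2:6])[CH:1]=[O:9].C1C[CH:4]=[CH:7]1>>Cl[C:8]1=[CH:1][O:9][C@@H:4]2CC[C@@H:7]2[CH2:6]1`

Read from left to right, both reactions drawn here are of one class: each is a hetero-Diels-Alder reaction of a heterodiene with an alkene.

The alkene stays the same in both reactions: cyclobutene, a four-membered ring whose one double bond joins C4 and C7, with two methylene carbons completing the ring. The frame of the heterodiene stays the same as well: an unsaturated aldehyde in which the oxygen O9 is double-bonded to the aldehyde carbon C1, C1 is singly bonded to C8, and C8 is double-bonded to the terminal methylene carbon C6. In the ethyl member and in the chloro member alike, two new bonds arise: C6-C7 forms between the methylene end and one alkene carbon, and O9-C4 forms between the oxygen and the other alkene carbon. C1-O9 drops to a single bond, C6-C8 drops to a single bond and C7-C4 drops to a single bond, while C8-C1 rises to a double bond. The one change lies on C8, which carries an ethyl group in the ethyl member and a chlorine atom in the chloro member. C8 is an inner carbon of the heterodiene and takes part in neither new bond; it is directly bonded to C6, an end of the new bond C6-C7. Each product holds a six-membered ring of O9, C1, C8, C6, C7 and C4, fused to a four-membered ring at C4 and C7, with the ethyl group or the chlorine atom on C8.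

The geometries come from B3LYP-D3(BJ)/def2-SVP for both levels; a barrier means, for both members, the height above the separated molecules; a gap is called only where it is larger than 1.0 kcal/mol; the barriers are given in electronic energy, in the gas phase.

At B3LYP-D3(BJ)/def2-SVP, the ethyl member has a barrier of 16.7 kcal/mol and the chloro member one of 11.9 kcal/mol; the chloro member's is the lower by 4.8 kcal/mol.

At ωB97M-V/def2-TZVP the calculation gives 23.2 kcal/mol for the ethyl member and 18.8 kcal/mol for the chloro member; between the two lies a gap of 4.4 kcal/mol, the chloro member being the lower.

The change from B3LYP-D3(BJ)/def2-SVP to ωB97M-V/def2-TZVP moves the ethyl member's barrier by +6.5 kcal/mol and the chloro member's by +6.9 kcal/mol; with its sign, as the chloro member's barrier less the ethyl member's, the gap reads -4.8 kcal/mol and then -4.4 kcal/mol: a move of 0.4 kcal/mol.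

Among 110 counted pairs that 138 reactions of the class form, the median size of a barrier's move is 7.1 kcal/mol, that of a gap's move 0.3 kcal/mol; 0.5 kcal/mol or less is the move of eight gaps in ten; among the 65 pairs with a called gap at B3LYP-D3(BJ)/def2-SVP the order is the same at ωB97M-V/def2-TZVP for 60, the other way round for none and too close to call for 5; this pair is one of those counted.

When a further pair of the class is taken up, what the gap is at B3LYP-D3(BJ)/def2-SVP serves as the estimate at ωB97M-V/def2-TZVP, and eight of ten stay within 0.5 kcal/mol of that; a barrier by itself moves by 7.1 kcal/mol in the median, at least twice as far as a gap (0.3 kcal/mol); these numbers are on the change of level alone, not on how true either level is.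

The gap of this pair moves by 0.4 kcal/mol, which lies within the 0.5 kcal/mol that covers eight cases of ten; and the order stands: the lower barrier is the chloro member's at B3LYP-D3(BJ)/def2-SVP and at ωB97M-V/def2-TZVP.

How often such an estimate holds was counted on some computed cases of the class; for further cases it may hold less often.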